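Which bonds have to be made and which broken, by atom label, in `COc1ccc([C:9]2=[CH:8][C:4](=[O:3])[C:10](=[O:7])[N:2]2C)cc1>>COc1ccc(/[C:9]([CH:8]=[C:4]=[O:3])=[N:2]\C)cc1.[C-:10]#[O+:7]`?

The step drawn here, read from left to right, is a loss of carbon monoxide from a pyrrole-2,3-dione to an imidoylketene.

Two bonds break, N2-C10 and C10-C4, and no bond forms between atoms that stood apart on the left. The reactant is built on a ring of five atoms. Starting from the nitrogen, N2 is bonded to C9, C9 to C8 by a double bond, C8 to C4, C4 to C10, and C10 back to N2. N2 carries a methyl group, C9 carries a para-methoxyphenyl group, and C8 carries a hydrogen. C4 and C10 are neighbouring carbonyl carbons, C4 with O3 and C10 with O7. C10 is the atom shared by both breaking bonds.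

The right side holds two molecules. One is carbon monoxide, made of C10 and O7 alone. C10-O7 rises to a triple bond, drawn with a negative formal charge on C10 and a positive one on O7. The other is the imidoylketene, an open chain. N2-C9 rises to a double bond, which gives an imine nitrogen bearing the methyl group. C8-C9 drops to a single bond, and C4-C8 rises to a double bond. C4 now has two neighbours, C8 and O3, each joined by a double bond, and this is the ketene end of the chain. C9 links that end to the imine and bears the para-methoxyphenyl group.

The comparison is of electronic energies in the gas phase; both levels are run on one set of geometries, from B3LYP-D3(BJ)/def2-SVP; by reaction energy is meant the difference between the separate, relaxed molecules of the two sides. The reaction energy of this step is 39.3 kcal/mol at B3LYP/def2-SVP, 42.7 kcal/mol at B3LYP-D3(BJ)/def2-SVP: a shift of +3.4 kcal/mol. Over 226 counted steps of this class, the shift has a median of +3.9 kcal/mol, eight of ten from +3.4 kcal/mol to +4.2 kcal/mol; this step, one of those counted, lies at the lower end of that span. For a further step in this class, its reaction energy at B3LYP/def2-SVP plus 3.9 kcal/mol stands for the one at B3LYP-D3(BJ)/def2-SVP, usually to within 0.5 kcal/mol, as far as that span reaches from the median; the margin is on the shift between the two levels alone, not on how accurate either level is. On this step: 39.3 kcal/mol plus 3.9 kcal/mol gives 43.2 kcal/mol; the value computed at B3LYP-D3(BJ)/def2-SVP is 42.7 kcal/mol, a gap of 0.5 kcal/mol, inside the margin.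

How often such an estimate holds was counted on some computed cases of the class; for further cases it may hold less often.

For steps of this kind the more reliable ωB97M-V/def2-TZVP puts the reaction energy about 11 kcal/mol lower than B3LYP-D3(BJ)/def2-SVP does, which would make it about +32 kcal/mol for this step.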